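`O=[S:3]1(=O)[CH2:6][C:4](Cl)=[C:1](C(F)F)[CH2:7]1`

The bonds to be broken are C6-S3 and C7-S3, in `O=[S:3]1(=O)[CH2:6][C:4](Cl)=[C:1](C(F)F)[CH2:7]1>>O=[S:3]=O.FC(F)[C:1]([C:4](Cl)=[CH2:6])=[CH2:7]`. As drawn, from left to right, this step is a cheletropic loss of sulfur dioxide from a 3-sulfolene to a diene.

Notes for later, starting on the left: `O=[S:3]1(=O)[CH2:6][C:4](Cl)=[C:1](C(F)F)[CH2:7]1` is a five-membered cyclic sulfone. S3 stands in the ring between the methylene carbons C6 and C7 and carries two doubly bonded oxygens. C4 and C1 complete the ring through a drawn double bond; C4 bears a chlorine, C1 a difluoromethyl group. The ring is unsymmetrical as drawn, so C6-S3 and C7-S3 are two different bonds: C6 is attached to the chlorine-bearing carbon, C7 to the carbon with the difluoromethyl group.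

The right side has two separate molecules. One is sulfur dioxide, `O=[S:3]=O`, which is S3 with its two oxygens and with no bond to carbon. The other is the open-chain diene `[CH2:6]=[C:4](Cl)[C:1](=[CH2:7])C(F)F`, where C4 and C1 are the inner carbons and C6 and C7 the terminal methylene carbons. No connection appears between atoms that were unbonded on the left. The new double bonds lie along the existing carbon chain: C6-C4 rises to a double bond, and in the same step C1-C7 rises to a double bond. C4-C1 drops to a single bond.

Geometries, harmonic frequencies and energies are all computed at B3LYP-D3(BJ)/def2-SVP in the gas phase; throughout this class one molecule becomes two; the two reaction energies told here are taken between the separate, relaxed molecules of the two sides, as the product side's energy less the reactant side's; 298.15 K, every species an ideal gas at 1 atm. The electronic reaction energy of this step, 7.1 kcal/mol, becomes -9.0 kcal/mol in free energy: the correction amounts to -16.1 kcal/mol. By itself the entropy term is -13.5 kcal/mol: each of the two products has translation and rotation of its own, where the one reactant had a single share; beside the entropy term stands -2.6 kcal/mol of zero-point energy and thermal enthalpy. For the 8,144 computed steps of whatever class in which one molecule becomes two, the largest with 24 non-hydrogen atoms, the median correction is -15.1 kcal/mol, four in five from -17.1 kcal/mol to -13.3 kcal/mol; where no class is known, take 15.1 kcal/mol off the electronic reaction energy and keep a margin of 2.0 kcal/mol. The margin is too narrow for some kinds of splitting, though, which take off about 18 kcal/mol. The 493 steps counted for this class have their median correction at -16.5 kcal/mol, and four in five of the corrections lie between -17.4 kcal/mol and -15.9 kcal/mol; this step lies inside that range. Knowing the class sharpens the estimate: take 16.5 kcal/mol off the electronic reaction energy of a further step to reach the one in free energy, margin 0.9 kcal/mol, that range's farthest reach from its median; it is the correction's spread that the margin measures: how accurate the reaction energy is at this level is another matter. Worked on this step, the rule by the count of molecules gives -8.0 kcal/mol; computed: -9.0 kcal/mol; 1.0 kcal/mol apart, inside the count's margin of 2.0 kcal/mol. The class's rule yields 7.1 kcal/mol less 16.5 kcal/mol, that is -9.4 kcal/mol, and leaves 0.4 kcal/mol to the computed -9.0 kcal/mol: inside the class's margin of 0.9 kcal/mol; the nearer estimate is the class's. The def2-SVP basis is too small for the bonds of oxidised sulfur. With the geometries unchanged, a better level, ωB97M-V/def2-TZVP, gives this step an electronic reaction energy of +16.5 kcal/mol.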